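A: In `C[N+:7]([C-:3](c1cccc(C#N)c1)[CH:9]=[CH2:5])=[CH2:1]>>C[N:7]1[C:3](c2cccc(C#N)c2)=[CH:9][CH2:5][CH2:1]1` the one bond to make is C1-C5, and no bond is drawn as breaking.

B: And the other bonds in the drawing?

A: N7-C1 drops to a single bond. C9-C5 drops to a single bond. C3-C9 rises to a double bond. The formal charges on N7 and C3 are gone in the product. The methyl group stays on N7, and the aryl ring bearing the cyano group stays on C3.

B: What does the product hold that the reactant lacks?

A: The product holds a five-membered ring. Its atoms are N7, C3, C9, C5 and C1. As drawn, from left to right, this step is a 1,5-electrocyclisation of a C-vinyl azomethine ylide.

B: Then the questions are open. How high is the barrier? From which starting point is it counted? How far does the number move with the method, and how far with a continuum solvent? Where does the step end?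

A: One convention for what comes: energies are given in electronic energy at ωB97M-V/def2-TZVP//B3LYP-D3(BJ)/def2-SVP in the gas phase, unless something else is named, and a barrier is counted from the reactant at its lowest located minimum. The climb to the saddle point comes out as a 9.6 kcal/mol barrier in electronic energy above the reactant at its lowest located minimum at ωB97M-V/def2-TZVP//B3LYP-D3(BJ)/def2-SVP in the gas phase.

B: One molecule reacts, so no pair of partners enters the count. Yet the path has a minimum at its reactant end. What is the count from there?

A: The calculation has a 7.2 kcal/mol barrier in electronic energy above the minimum at the reactant end of the path at ωB97M-V/def2-TZVP//B3LYP-D3(BJ)/def2-SVP in the gas phase.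

B: Now keep the geometries and change the method. What does each one give?

A: On the geometries optimised at B3LYP-D3(BJ)/def2-SVP, the saddle point's and those of the minima on both sides, the barrier in electronic energy above the reactant at its lowest located minimum in the gas phase comes to 11.2 kcal/mol at B3LYP-D3(BJ)/def2-SVP, 11.1 kcal/mol at B3LYP/6-31G(d), 11.6 kcal/mol at B3LYP-D3(BJ)/def2-TZVP, 11.7 kcal/mol at M06-2X/def2-TZVP and 9.6 kcal/mol at ωB97M-V/def2-TZVP.

B: And set against the method that produced the geometries, what are the shifts?

A: Going through them, in electronic energy in the gas phase, the change from B3LYP-D3(BJ)/def2-SVP to B3LYP/6-31G(d)//B3LYP-D3(BJ)/def2-SVP moves the barrier, counted from the reactant at its lowest located minimum, by 0.1 kcal/mol, which counts as about the same. Next, in electronic energy in the gas phase, the change from B3LYP-D3(BJ)/def2-SVP to B3LYP-D3(BJ)/def2-TZVP//B3LYP-D3(BJ)/def2-SVP moves the barrier, counted from the reactant at its lowest located minimum, by 0.4 kcal/mol, which counts as about the same. Then, in electronic energy in the gas phase, the change from B3LYP-D3(BJ)/def2-SVP to M06-2X/def2-TZVP//B3LYP-D3(BJ)/def2-SVP moves the barrier, counted from the reactant at its lowest located minimum, by 0.5 kcal/mol, which counts as about the same.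

B: Last, the continuum models. There are two solvents and two models of each. What happens to the barrier in each case?

A: For one solvent, going from the gas phase to a conductor-like polarizable continuum model of acetonitrile at B3LYP-D3(BJ)/def2-SVP, in electronic energy, moves the barrier, counted from the reactant at its lowest located minimum, by 0.0 kcal/mol, which counts as about the same. With the second model of that solvent, going from the gas phase to the SMD (solvation model based on density) continuum model of acetonitrile at B3LYP-D3(BJ)/def2-SVP, in electronic energy, moves the barrier, counted from the reactant at its lowest located minimum, by 0.6 kcal/mol, which counts as about the same. For the other solvent, going from the gas phase to a conductor-like polarizable continuum model of toluene at B3LYP-D3(BJ)/def2-SVP, in electronic energy, moves the barrier, counted from the reactant at its lowest located minimum, by 0.0 kcal/mol, which counts as about the same. With its second model, going from the gas phase to the SMD (solvation model based on density) continuum model of toluene at B3LYP-D3(BJ)/def2-SVP, in electronic energy, moves the barrier, counted from the reactant at its lowest located minimum, by 0.3 kcal/mol, which counts as about the same.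

B: That leaves the far end of the path. Where does the step lead?

A: The step has a reaction energy in electronic energy between the minima at the two ends of the path at B3LYP-D3(BJ)/def2-SVP in the gas phase that comes to -40.7 kcal/mol. It also shows a reaction energy in electronic energy between the minima at the two ends of the path at ωB97M-V/def2-TZVP//B3LYP-D3(BJ)/def2-SVP in the gas phase that comes to -48.4 kcal/mol.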